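Question: what does the step `CC[C:6]#[N+:5][O-:9].CCS(=O)(=O)[C:1]#[N:3]>>CCS(=O)(=O)[c:1]1[o:9][n:5][c:6](CC)[n:3]1` do at its reacting atoms, and what barrier does it carry?

An ethyl group sits on C6 of the nitrile oxide `CC[C:6]#[N+:5][O-:9]`, where C6 is triple-bonded to N5 and N5 carries O9. Formal charges are drawn on the two atoms at that end: plus on N5, minus on O9. In `CCS(=O)(=O)[C:1]#[N:3]` the cyano carbon C1 bears an ethylsulfonyl group, joined through its sulfur, and is triple-bonded to N3.

As drawn, from left to right, this step is a 1,3-dipolar cycloaddition of a nitrile oxide to a cyano group.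

Two bonds form, both between the molecules: C6-N3 joins the carbon of the nitrile oxide to the cyano nitrogen, and O9-C1 joins the oxygen of the nitrile oxide to the cyano carbon. C6-N5 drops to a double bond, and N3-C1 drops to a double bond. The product `CC[c:6]1[n:5][o:9][c:1](S(=O)(=O)CC)[n:3]1` holds a new ring through C1, O9, N5, C6 and N3, uncharged as drawn; C1 now bears O9, N3 and the ethylsulfonyl group, and C6 bears N5, N3 and the ethyl group.

The geometries come from B3LYP-D3(BJ)/def2-SVP; the barriers, electronic energies in the gas phase, count from the separated molecules. At B3LYP-D3(BJ)/def2-SVP this step's barrier is 3.5 kcal/mol, at B3LYP-D3(BJ)/def2-TZVP 7.0 kcal/mol: a move by +3.5 kcal/mol. The moves of 67 steps computed alike in its class have the median +2.6 kcal/mol; eight of ten moves range from +1.9 kcal/mol to +3.4 kcal/mol: this step lies over the upper end of that span. Take what B3LYP-D3(BJ)/def2-SVP gives for the barrier of a next step computed alike, add the class's median, and the result estimates the B3LYP-D3(BJ)/def2-TZVP barrier within an allowance of 0.8 kcal/mol: in the class itself that held for eight of ten or more of the steps. With nothing added this step's barriers at B3LYP-D3(BJ)/def2-SVP and at B3LYP-D3(BJ)/def2-TZVP lie 3.5 kcal/mol apart; adding the median gives 6.1 kcal/mol and leaves 0.9 kcal/mol: outside the allowance. This step is not among the 67 steps counted.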